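Read the drawing first: `[CH3:4][OH:8].FC(F)(F)[C:5](C1OCCO1)=[O:7]>>[CH2:4]=[O:8].FC(F)(F)[C@H:5](C1OCCO1)[OH:7]`. On the left stand methanol and a ketone, and on the right formaldehyde and an alcohol. C5 is the carbonyl carbon, double-bonded to O7 and carrying a trifluoromethyl group and a second group, the one that varies. One ketone has a 1,3-dioxolan-2-yl ring there, `[O:7]=[C:5](C1OCCO1)C(F)(F)F`, and the other has tert-butyl, `CC(C)(C)[C:5](=[O:7])C(F)(F)F`. The ring is joined to C5 through its carbon between the two oxygens. The tert-butyl group is joined through a carbon bearing three methyl groups. H4-C5 forms and H8-O7 forms, while H4-C4 breaks and O8-H8 breaks, all in the same step. C5-O7 drops to a single bond and C4-O8 rises to a double bond. The varied group therefore sits directly on an atom that gains a bond.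

From the structures one would expect this group to matter. The forecaster reasoned that the ring carbon with its two oxygens would draw electron density away from C5. It reasoned that this should make the transfer of H4 to C5 easier. The forecaster argued that tert-butyl would release electrons toward C5. It pictured the three methyl groups pressing against the cyclic transition state. The forecaster concluded that the 1,3-dioxolan-2-yl member would have the lower barrier, and it guessed at the size of the gap as well.

Unless something else is named, barriers are counted from the separated molecules and given in electronic energy, in the gas phase, at ωB97M-V/def2-TZVP//B3LYP-D3(BJ)/def2-SVP. On the ordering of the two members, the blind forecast that the 1,3-dioxolan-2-yl member would have the lower barrier holds: the barrier in electronic energy above the separated molecules at ωB97M-V/def2-TZVP//B3LYP-D3(BJ)/def2-SVP in the gas phase for the tert-butyl member, 27.8 kcal/mol, is higher than that for the 1,3-dioxolan-2-yl member, 23.6 kcal/mol. The blind forecast of 4.0 kcal/mol for the gap by which the 1,3-dioxolan-2-yl member would lie below the other, both barriers taken in electronic energy above the separated molecules at ωB97M-V/def2-TZVP//B3LYP-D3(BJ)/def2-SVP in the gas phase, came out 0.2 kcal/mol too small, which counts as a hit. With tert-butyl in place of the ring on C5, the barrier in electronic energy above the separated molecules at ωB97M-V/def2-TZVP//B3LYP-D3(BJ)/def2-SVP in the gas phase of the tert-butyl member lies 4.2 kcal/mol above that of the 1,3-dioxolan-2-yl member.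

Now each transition state. The varied group stands on C5. The bonds to take up are those of H4, the hydrogen arriving at C5 from C4, and then the rest. The optimised saddle point has H4-C5 at 1.33 Å and H8-O7 at 1.25 Å and H4-C4 at 1.36 Å and O8-H8 at 1.14 Å at the transition state of the 1,3-dioxolan-2-yl member. The other member's saddle point has H4-C5 at 1.34 Å and H8-O7 at 1.21 Å and H4-C4 at 1.36 Å and O8-H8 at 1.17 Å at the transition state of the tert-butyl member. How far each bond has come needs bond orders: the bond orders are of Wiberg's kind, in the IAO basis, at B3LYP-D3(BJ)/def2-SVP. The two members are about the same in the H4-C5 distance, the H4-C4 distance, the O8-H8 distance, the share of its change in bond order that H4-C5 has made, the share of its change in bond order that H8-O7 has made, the share of its change in bond order that H4-C4 has made and the share of its change in bond order that O8-H8 has made, all at the transition state. The remaining distance belongs to H8-O7, the new bond on O7. Here H8-O7 at the transition state of the 1,3-dioxolan-2-yl member, 1.25 Å, is longer than that bond at the transition state of the tert-butyl member, 1.21 Å.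

Next, how evenly the bonds go within each member. For the hydrogen moving from C4 to C5, at the transition state of the 1,3-dioxolan-2-yl member, H4-C4 and H4-C5 are about equally far along. For the hydrogen moving from O8 to O7, at the transition state of the 1,3-dioxolan-2-yl member, H8-O7 and O8-H8 are about equally far along. At the transition state of the tert-butyl member, H4-C5, H8-O7, H4-C4 and O8-H8 are about equally far along. The transition state is central in both members.

The step ends at formaldehyde and the alcohol, and there the reaction energy in electronic energy between the separate, relaxed molecules of the two sides at ωB97M-V/def2-TZVP//B3LYP-D3(BJ)/def2-SVP in the gas phase for the tert-butyl member, 0.4 kcal/mol, is higher than that for the 1,3-dioxolan-2-yl member, -6.5 kcal/mol. One last look at the barriers, now from the geometry level: the barrier in electronic energy above the separated molecules at B3LYP-D3(BJ)/def2-SVP in the gas phase for the 1,3-dioxolan-2-yl member, 13.8 kcal/mol, is lower than that for the tert-butyl member, 18.6 kcal/mol.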